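Notes to self on the double oxygen swap. What the forecaster could see: the two drawn structures, reactant `C[O:4][C:9](C)(C)[CH2:5][O:7]N` and product `C[O:4][CH2:5][C:9](C)(C)[O:7]N`, the four bonds that change, the level and the medium. What stayed hidden from it was every number of the calculation.

What anyone reads off the drawings comes next. In the reactant the methoxy oxygen O4 sits on C9, the carbon with two methyl groups, and the aminooxy oxygen O7 sits on the methylene carbon C5. In the product the two oxygens have swapped carbons. So C9-O7 forms, C5-O4 forms, C9-O4 breaks and C5-O7 breaks. The four reacting atoms make a ring of four at the transition state, and there is one molecule on each side.

Now the forecaster's reasoning, kept short. The forecaster pictured both oxygens bridging both carbons with partial bonds in one four-membered ring. It reasoned that such an exchange of two single bonds should be costly, since overlap in so small a ring would be poor and the groups would be eclipsed. It expected the barrier to lie above that of an ordinary substitution. The forecaster thought the two methyl groups on C9 would help, because C9 should take on some positive character and a tertiary carbon should carry that well. From this it inferred that the oxygens should lean toward C9, which would stretch the two bonds to C5. At C5 it expected the forming C5-O4 contact to be the longer of the two and the breaking C5-O7 contact the shorter. The forecaster judged the two sides to be close in energy, so it expected a central transition state.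

On to the calculation, geometry to begin with. The saddle point shows lengths of 2.17 Å for C9-O7 and 1.92 Å for C5-O4 and 2.08 Å for C9-O4 and 1.94 Å for C5-O7 at the transition state. At the methylene carbon and the tertiary carbon, for the methoxy oxygen: C5-O4 at the transition state, 1.92 Å, is shorter than C9-O4, 2.08 Å. For the aminooxy oxygen the two contacts are C9-O7 and C5-O7, both given above. Each oxygen lies closer to C5, so the forecaster's guess that they would lean toward C9 does not hold.

A word on definitions for my later self: the bond orders are of Wiberg's kind, in the IAO basis and the charges are IAO charges, at B3LYP-D3(BJ)/def2-SVP on the data set's geometries. For the forming pair, the bond order of C5-O4 at the transition state, 0.40, is larger than that of C9-O7, 0.25. For the breaking pair, the bond order of C5-O7 at the transition state, 0.38, is larger than that of C9-O4, 0.29. On how far each forming bond has come: C9-O7 stands at 25% of its change in bond order at the transition state, and C5-O4 stands at 39% of its change in bond order. On the breaking bonds: C9-O4 stands at 69% of its change in bond order, and C5-O7 stands at 61% of its change in bond order. At C9, C9-O4 is further along than C9-O7 at the transition state. At C5, C5-O7 is further along than C5-O4 at the transition state. Averaged over the ring, on average the four forming and breaking bonds stand at 49% of their change in bond order at the transition state. The charge question concerns C9 and C5: the calculation gives a charge of 0.28 e on C9 and a charge of -0.02 e on C5. The oxygens carry a charge of -0.53 e on O4 and a charge of -0.47 e on O7.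

Then the energies, with the convention noted once: barriers are counted from the reactant as the data set optimised it on its own; unless something else is named they are given in electronic energy, in the gas phase, at B3LYP-D3/TZVP. The saddle point and the energies, at B3LYP-D3/TZVP, come from the RGD1 data set, which assigned the saddle point to this reaction with a trained classifier and reports no path followed from it at a DFT level; ours, on the data set's geometries, are the bond orders and charges, at B3LYP-D3(BJ)/def2-SVP. The calculation gives a barrier in electronic energy at B3LYP-D3/TZVP in the gas phase (above the reactant as the data set optimised it on its own) that comes to 66.8 kcal/mol. Between the two sides it gives a -3.5 kcal/mol reaction energy in electronic energy at B3LYP-D3/TZVP in the gas phase (between the molecules of the two sides, each as the data set optimised it on its own). For the way back it gives a reverse barrier of 70.4 kcal/mol in electronic energy at B3LYP-D3/TZVP in the gas phase (above the product as the data set optimised it on its own).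

Verdicts, item by item. On the barrier: the blind forecast of 60.0 kcal/mol for the barrier in electronic energy at B3LYP-D3/TZVP in the gas phase (above the reactant as the data set optimised it on its own) was 6.8 kcal/mol too low. On the position of the transition state: the blind forecast that the transition state would be central holds: this is a central transition state. On the forming bond at C5: the blind forecast of 2.02 Å for C5-O4 at the transition state was 0.10 Å too long, which counts as a hit. On the breaking bond at C5: the forecast of 1.96 Å for C5-O7 was 0.02 Å too long, which counts as a hit.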